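The question is how high the barrier of this step stands and what that number depends on: `c1ccc([N+:5](=[CH2:8])[O-:9])cc1.CCO[C:7]#[CH:3]>>CCO[C:7]1=[CH:3][O:9][N:5](c2ccccc2)[CH2:8]1`.

On the nitrone side, N5 carries a phenyl ring, the methylene carbon C8 and the oxygen O9, and formal charges sit on N5 and O9. On the alkyne side, C7 carries the ethoxy group, and C3, the other end of the triple bond, carries one hydrogen. Two bonds form, C8-C7 and O9-C3, and a ring of five atoms closes through C7, C3, O9, N5 and C8. C8-N5 drops to a single bond. C7-C3, a triple bond as drawn, stands as the ring's double bond in the product, with the ethoxy group still on C7. As drawn, from left to right, this step is a 1,3-dipolar cycloaddition of a nitrone to an alkyne.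

From the structures one would expect the linear triple bond to have to bend appreciably on the way up, and that should make the addition demanding. The forecaster reasoned that the ethoxy group would help by polarising the alkyne and narrowing the frontier gap. It supposed that the phenyl ring on N5 should slightly lower the reactivity of the dipole, which is probably mistaken, as N-phenyl nitrones are usually more reactive than N-alkyl ones. The forecaster reasoned that two pi bonds would be traded for two new sigma bonds. It expected the double bond bearing the ethoxy oxygen to add to that gain. It mistakenly expected the loss of the nitrone's charge separation to offset part of the gain, though losing charge separation is in itself favourable. It expected a clearly downhill step overall.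

Now to the energies. Unless something else is named, an energy here is an electronic energy at ωB97M-V/def2-TZVP on geometries from B3LYP-D3(BJ)/def2-SVP in the gas phase and a barrier is counted from the separated molecules. The calculation puts this step at an 11.0 kcal/mol barrier in electronic energy above the separated molecules at ωB97M-V/def2-TZVP//B3LYP-D3(BJ)/def2-SVP in the gas phase. On the height of the saddle point, the blind forecast of 15.0 kcal/mol for the barrier in electronic energy above the separated molecules at ωB97M-V/def2-TZVP//B3LYP-D3(BJ)/def2-SVP in the gas phase lies 4.0 kcal/mol over the calculated value.

That figure is tied to one level of theory. Keeping the geometries and changing the level is the next question. One set of structures, the saddle point and the minima on both sides as optimised at B3LYP-D3(BJ)/def2-SVP, gives a barrier in electronic energy above the separated molecules in the gas phase of 5.9 kcal/mol at B3LYP-D3(BJ)/def2-SVP, 5.2 kcal/mol at B3LYP-D3(BJ)/6-31G(d), 10.0 kcal/mol at B3LYP-D3(BJ)/def2-TZVP, 4.8 kcal/mol at PBE0-D3(BJ)/def2-SVP and 11.0 kcal/mol at ωB97M-V/def2-TZVP. Three comparisons with the level of the geometries go with this. Set against B3LYP-D3(BJ)/def2-SVP, B3LYP-D3(BJ)/6-31G(d)//B3LYP-D3(BJ)/def2-SVP moves the barrier, counted from the separated molecules, by 0.7 kcal/mol: the two values count as about the same; both barriers are in electronic energy in the gas phase. Next, set against B3LYP-D3(BJ)/def2-SVP, B3LYP-D3(BJ)/def2-TZVP//B3LYP-D3(BJ)/def2-SVP raises the barrier, counted from the separated molecules, by 4.1 kcal/mol; both barriers are in electronic energy in the gas phase. Then, set against B3LYP-D3(BJ)/def2-SVP, PBE0-D3(BJ)/def2-SVP//B3LYP-D3(BJ)/def2-SVP lowers the barrier, counted from the separated molecules, by 1.1 kcal/mol; both barriers are in electronic energy in the gas phase.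

Where does the step lead? The step has a reaction energy that comes to -57.2 kcal/mol in electronic energy between the separate, relaxed molecules of the two sides at ωB97M-V/def2-TZVP//B3LYP-D3(BJ)/def2-SVP in the gas phase. The blind forecast of -42.0 kcal/mol for the reaction energy in electronic energy between the separate, relaxed molecules of the two sides at ωB97M-V/def2-TZVP//B3LYP-D3(BJ)/def2-SVP in the gas phase lies 15.2 kcal/mol over the calculated value. The path has a reaction energy that comes to -50.9 kcal/mol in electronic energy between the minima at the two ends of the path at ωB97M-V/def2-TZVP//B3LYP-D3(BJ)/def2-SVP in the gas phase. The path also shows a reaction energy that comes to -50.3 kcal/mol in electronic energy between the minima at the two ends of the path at B3LYP-D3(BJ)/def2-SVP in the gas phase.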